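What sits on and next to the reacting atoms of `[CH:9]#[N+:7][S-:5].c1cc([C:8]2=[CH:2]CCC2)ccn1>>c1cc([C@@:8]23CCC[C@@H:2]2[S:5][N:7]=[CH:9]3)ccn1`? The left-hand molecule, `[CH:9]#[N+:7][S-:5]`, is a chain of three heavy atoms: C9, N7 and S5. C9 bears one hydrogen and is joined to N7 by a triple bond. N7 carries a formal positive charge, and S5, at the end of the chain, a formal negative charge. The other molecule, `[CH:2]1=[C:8](c2ccncc2)CCC1`, is a cyclopentene whose double bond is C8-C2. C8 carries a pyridine ring, attached through the ring carbon opposite the ring nitrogen, and has no hydrogen. C2 bears one hydrogen. Three methylene groups in a row link C2 back to C8 and complete the five-membered ring.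

The step drawn here, read from left to right, is a 1,3-dipolar cycloaddition of a nitrile sulfide to an alkene.

Which atoms of the two molecules become bonded? The two ends of the chain bind the two alkene carbons. C9-C8 forms, which joins the carbon end of the chain to the alkene carbon with the pyridine ring. S5-C2 forms, which joins the sulfur end to the alkene carbon with the hydrogen. Two bonds form, and no bond breaks as drawn.

What happens to the bonds already present at these atoms? C8-C2 drops to a single bond. C9-N7, a triple bond in the reactant, is a double bond in the product. The nitrogen-sulfur bond remains a single bond, and the formal charges on N7 and S5 are gone.

What is new in the product? A second five-membered ring, made of C8, C9, N7, S5 and C2, shares C8-C2 with the carbocycle. C8 now bears the pyridine ring, C9, C2 and a methylene group, with no hydrogen. C2 bears S5, C8, a methylene group and its hydrogen. Both are drawn as stereocentres.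

Both barriers count from the separated molecules, at B3LYP-D3(BJ)/def2-SVP, with geometries and harmonic frequencies of that level, as ideal gases at 298.15 K and 1 atm each; in this class two molecules meet at the saddle point. From electronic to Gibbs free energy a barrier adds three changes: zero-point energy, thermal enthalpy, and entropy times minus the temperature. 2.7 kcal/mol in electronic energy, 15.6 kcal/mol in free energy: a correction of +12.9 kcal/mol. By itself the entropy term is +12.5 kcal/mol: two molecules that moved freely are one unit at the saddle point, and that motion is now vibration. Over 491 counted reactions of the class: a median of +13.3 kcal/mol, +12.2 kcal/mol to +14.8 kcal/mol for four in five; here it lies inside that range. For a further reaction of the class: its electronic barrier plus 13.3 kcal/mol, margin 1.5 kcal/mol: enough in at least four of five counted reactions. Here: 16.0 kcal/mol by the sum, 15.6 kcal/mol by the calculation: 0.4 kcal/mol apart, inside the margin.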